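`CC(C)Oc1ccc(/[N:9]=[C:1](\C)[N:2]=[N+:8]=[N-:3])cc1`

The bonds to be made and broken here run among N9, C1, N2, N8 and N3, the labelled atoms of `CC(C)Oc1ccc(/[N:9]=[C:1](\C)[N:2]=[N+:8]=[N-:3])cc1>>CC(C)Oc1ccc(-[n:9]2[c:1](C)[n:2][n:8][n:3]2)cc1`. As drawn, from left to right, this step is an azide-tetrazole ring closure.

The reactant, `C/[C:1]([N:2]=[N+:8]=[N-:3])=[N:9]\c1ccc(OC(C)C)cc1`, is one open-chain molecule, and every atom that changes its bonds belongs to it. C1 is the hub of that molecule. It carries a methyl group, a double bond to N9 and a single bond to N2. N9 carries the aryl ring, a benzene ring with an isopropoxy group on the carbon opposite the one bonded to N9. N2 starts the azide chain, which runs on through N8 to N3. That chain is drawn with double bonds along it, a formal plus charge on N8 and a formal minus charge on N3.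

Now read along the atoms. The run N9, C1, N2, N8, N3 has N9 and N3 at its ends, so joining those two closes a ring. The product, `Cc1nnnn1-c1ccc(OC(C)C)cc1`, has a ring of five atoms, four nitrogens and one carbon.

One new bond has to be made: N9-N3 forms. Nothing has to be broken outright, because every link of the run is still there in the product, with the new bond closing it. What the drawing does show is a shift of double bonds. Write the ring of the product with alternating bonds, and C1-N2, single in the reactant, rises to a double bond, while N9-C1 and N2-N8 each drop to a single bond. N8-N3 is double in both drawings, so the drawing alone says nothing of it.

The groups stay where they were. The methyl group stays on C1, and the aryl ring stays on N9, which is now a ring atom next to C1. N2, N8 and N3 bear no group on either side of the arrow. The formal charges of the azide chain are gone in the product. No hydrogen moves, and the isopropoxy group, at the far end of the aryl ring, takes part in no bond change.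

At B3LYP-D3(BJ)/def2-SVP in the gas phase: electronic energies, counted from the minimum at the reactant end of the path; a bond's progress is the share made of its change in Wiberg bond order between the path's two ends. 13.6 kcal/mol is the barrier, -13.2 kcal/mol the reaction energy. At the saddle point N9-N3 measures 2.18 Å (bond order 0.32). At the saddle point the forming bond has come 24% of its way; its class, 382 steps computed alike, has a median of 36%, with eight of ten from 23% to 39%: this step lies at the lower edge of that span, within a point of its end. Of these steps the half with a reaction energy of +0.9 kcal/mol or under has its saddle points at a median of 25%, the other half at 38%: in this class the bonds have come less far at the saddle points of the steps with the lower reaction energies; this step is of the half with the lower reaction energies. Beside two other classes computed alike, from the most downhill on, each with its median reaction energy and the median of how far the bonds have come at its saddle points: 46 steps of the kind a 1,3-dipolar cycloaddition of a nitrile ylide to an alkyne: -91.5 kcal/mol, 16%; 94 steps of the kind a six-electron ring closure of a dienylketene to a cyclohexa-2,4-dienone: -28.2 kcal/mol, 28%; this step's own class, 382 steps: +0.9 kcal/mol, 36%. Within 13 points of the median of this step's class: there lie eight of ten or more of its steps, and so much a next step of the class has to allow for; less far the lower that next step's reaction energy. At the more reliable ωB97M-V/def2-TZVP the median reaction energy for this step's class would be about -5 kcal/mol in place of +0.9 kcal/mol, so over half of the steps counted for it are downhill, not uphill.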